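The question is how high the barrier of this step stands at each of several levels of theory, on one set of optimised structures.

In the step `Fc1ccc([N:9]=[N+:8]=[N-:7])cc1.CCC[C:6]#[N:2]>>CCC[c:6]1[n:9](-c2ccc(F)cc2)[n:8][n:7][n:2]1`, a fluorophenyl ring sits on N9, with the fluorine on the ring carbon opposite N9. N9 is bonded to N8, which carries the formal positive charge, and N8 is bonded to N7, which carries the formal negative charge. In the other reactant, `CCC[C:6]#[N:2]`, a propyl chain sits on C6, and C6 is joined to N2 by a triple bond. Two bonds form, N9-C6 and N7-N2. The product `CCC[c:6]1[n:2][n:7][n:8][n:9]1-c1ccc(F)cc1` has a ring of five atoms, four nitrogens and one carbon, with the propyl chain on C6 and the fluorophenyl ring on the neighbouring N9.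

The step drawn here, read from left to right, is a 1,3-dipolar cycloaddition of an organic azide to a cyano group.

The saddle point and the minima on both sides were optimised at B3LYP-D3(BJ)/def2-SVP, and at the saddle point the reacting atoms form a ring of five atoms. Every other level here is a single-point energy on those structures. How high is the barrier at the geometry's own level? What does each other level give? By how much does each of them differ from the geometry's own level?

Unless the sentence names something else, read every energy as electronic energy at B3LYP-D3(BJ)/def2-SVP in the gas phase and every barrier as measured from the separated molecules. On that footing the step has a barrier of 22.0 kcal/mol at B3LYP-D3(BJ)/def2-SVP in the gas phase, in electronic energy, above the separated molecules. Taking the other levels in turn, the calculation has a barrier of 26.1 kcal/mol at B3LYP/6-31G(d)//B3LYP-D3(BJ)/def2-SVP in the gas phase, in electronic energy, above the separated molecules. Next comes a barrier of 24.0 kcal/mol at PBE0-D3(BJ)/def2-TZVP//B3LYP-D3(BJ)/def2-SVP in the gas phase, in electronic energy, above the separated molecules. The two remaining levels share their name and differ in basis set. The first of them has a barrier of 25.2 kcal/mol at ωB97X-D/def2-SVP//B3LYP-D3(BJ)/def2-SVP in the gas phase, in electronic energy, above the separated molecules. The second has a barrier of 26.7 kcal/mol at ωB97X-D/6-311+G(d,p)//B3LYP-D3(BJ)/def2-SVP in the gas phase, in electronic energy, above the separated molecules.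

Now the reaction energies, in the same order of levels. The geometry's own level has a reaction energy of -27.3 kcal/mol at B3LYP-D3(BJ)/def2-SVP in the gas phase, in electronic energy, between the separate, relaxed molecules of the two sides. Then comes a reaction energy of -22.1 kcal/mol at B3LYP/6-31G(d)//B3LYP-D3(BJ)/def2-SVP in the gas phase, in electronic energy, between the separate, relaxed molecules of the two sides. Next stands a reaction energy of -31.9 kcal/mol at PBE0-D3(BJ)/def2-TZVP//B3LYP-D3(BJ)/def2-SVP in the gas phase, in electronic energy, between the separate, relaxed molecules of the two sides. The pair with the shared name has a reaction energy of -34.3 kcal/mol at ωB97X-D/def2-SVP//B3LYP-D3(BJ)/def2-SVP in the gas phase, in electronic energy, between the separate, relaxed molecules of the two sides, and then a reaction energy of -29.6 kcal/mol at ωB97X-D/6-311+G(d,p)//B3LYP-D3(BJ)/def2-SVP in the gas phase, in electronic energy, between the separate, relaxed molecules of the two sides.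

That leaves the shift of the barrier at each level, measured against the geometry's own level. Beginning with the same level as above, going from B3LYP-D3(BJ)/def2-SVP to B3LYP/6-31G(d)//B3LYP-D3(BJ)/def2-SVP, in electronic energy in the gas phase, raises the barrier, counted from the separated molecules, by 4.1 kcal/mol. Next, going from B3LYP-D3(BJ)/def2-SVP to PBE0-D3(BJ)/def2-TZVP//B3LYP-D3(BJ)/def2-SVP, in electronic energy in the gas phase, raises the barrier, counted from the separated molecules, by 2.0 kcal/mol. Then, going from B3LYP-D3(BJ)/def2-SVP to ωB97X-D/def2-SVP//B3LYP-D3(BJ)/def2-SVP, in electronic energy in the gas phase, raises the barrier, counted from the separated molecules, by 3.2 kcal/mol. Finally, going from B3LYP-D3(BJ)/def2-SVP to ωB97X-D/6-311+G(d,p)//B3LYP-D3(BJ)/def2-SVP, in electronic energy in the gas phase, raises the barrier, counted from the separated molecules, by 4.7 kcal/mol.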